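In `C/[CH:3]=[C:7](\N)[C:4](=[O:5])[NH:6]C>>C[C@@H:3]([C:7](N)=[C:4]=[O:5])[NH:6]C`, the bond to be made is N6-C3 and the bond to be broken is N6-C4. A class means here the same pattern of bonds that form, break or change their order, between the same elements; its members are steps of two public data sets, computed anew. The reactant is an open-chain unsaturated amide. C4 carries the double-bonded oxygen O5 and the amide nitrogen N6, and a single bond joins it to C7. N6 bears a methyl group and one hydrogen. C7 bears a primary amino group and a double bond to C3, and C3 bears a methyl group and one hydrogen. The methyl group on C3 and the amino group on C7 are drawn on the same side of that double bond. Along the chain, N6 and C3 stand three bonds apart, through C4 and C7. The step is a rearrangement within one molecule, and reactant and product are isomers. No bond to hydrogen changes, the amino group stays on C7, and the methyl group stays on N6. C7-C3 drops to a single bond, and C4-C7 rises to a double bond. C4-O5 is drawn as a double bond on both sides. The product is an amino ketene: C4 now bears two double bonds, to C7 and to O5, C3 is a new stereocentre carrying a methyl group, one hydrogen, N6 and C7, and N6 is the nitrogen of a secondary amine. At the saddle point, four of the five labelled atoms form a ring, and C4-O5, a bond that changes only in its computed order, lies outside it. Geometries from B3LYP-D3(BJ)/def2-SVP; on them electronic energies in the gas phase, barriers from the minimum at the reactant end of the path. The barrier of this step: 65.6 kcal/mol at M06-2X/def2-TZVP; 64.2 kcal/mol at ωB97M-V/def2-TZVP; the move, -1.4 kcal/mol. Eight of ten of the 181 steps of its class computed alike show a move between -2.2 kcal/mol and -0.9 kcal/mol, with a median of -1.5 kcal/mol: this step lies inside that span. For a next step of this class computed alike: add the class's median to the barrier at M06-2X/def2-TZVP and allow for 0.7 kcal/mol: in eight of ten or more of these steps the sum lay that near the barrier at ωB97M-V/def2-TZVP. For this step the sum is 64.1 kcal/mol and the barrier at ωB97M-V/def2-TZVP 64.2 kcal/mol: 0.1 kcal/mol apart, within the allowance; with nothing added the two barriers lie 1.4 kcal/mol apart; this step is one of the 181 steps counted.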